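Before anyone talks about a barrier, it has to be clear what reacts with what: `c1csc([C:5]#[N+:7][O-:6])c1.C[C:2]#[C:3]c1ccco1>>C[c:2]1[c:5](-c2cccs2)[n:7][o:6][c:3]1-c1ccco1`. On the left, C5 carries a thiophene ring, attached through the ring carbon next to sulfur, and C5 is triple-bonded to N7. N7 has a formal positive charge, and O6, bonded to N7, has a formal negative charge. In the other molecule, C2 and C3 are joined by a triple bond. C2 carries a methyl group, and C3 carries a furan ring, attached through the ring carbon next to oxygen. Two bonds form: C5-C2 and O6-C3. In the product, C2, C3, O6, N7 and C5 make up a ring of five atoms, with the methyl group and the two other rings still on their original carbons.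

As drawn, from left to right, this step is a 1,3-dipolar cycloaddition of a nitrile oxide to an alkyne.

Which energy, counted from which starting point, is to be called the barrier? How high is the saddle point on that count? And does the number stand up to a change of method or of surroundings?

A height needs its terms fixed. What follows is electronic energy at ωB97M-V/def2-TZVP on geometries from B3LYP-D3(BJ)/def2-SVP in the gas phase, with each barrier counted from the separated molecules, wherever nothing else is named. On those terms the saddle point has a barrier that comes to 16.8 kcal/mol above the separated molecules, in electronic energy at ωB97M-V/def2-TZVP//B3LYP-D3(BJ)/def2-SVP in the gas phase.

Is that figure a property of the saddle point, or of the method that priced it? A fair test keeps the structures fixed and swaps only the level. Level after level on the same structures (the saddle point and the minima on both sides, from B3LYP-D3(BJ)/def2-SVP), the barrier in electronic energy above the separated molecules in the gas phase reads 12.5 kcal/mol at B3LYP-D3(BJ)/def2-SVP, 16.8 kcal/mol at M06-2X/6-31G(d), 20.6 kcal/mol at M06-2X/def2-TZVP, 19.3 kcal/mol at ωB97X-D/def2-TZVP and 16.8 kcal/mol at ωB97M-V/def2-TZVP.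

What has to be known next is the size of each move away from the level that delivered the geometries, taken one at a time. For the first of these moves, in electronic energy in the gas phase, the change from B3LYP-D3(BJ)/def2-SVP to M06-2X/6-31G(d)//B3LYP-D3(BJ)/def2-SVP raises the barrier, counted from the separated molecules, by 4.3 kcal/mol. The next comparison keeps the same reference: in electronic energy in the gas phase, the change from B3LYP-D3(BJ)/def2-SVP to M06-2X/def2-TZVP//B3LYP-D3(BJ)/def2-SVP raises the barrier, counted from the separated molecules, by 8.1 kcal/mol. One more comparison of that kind remains: in electronic energy in the gas phase, the change from B3LYP-D3(BJ)/def2-SVP to ωB97X-D/def2-TZVP//B3LYP-D3(BJ)/def2-SVP raises the barrier, counted from the separated molecules, by 6.8 kcal/mol.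

So far every molecule has been alone. What does a surrounding continuum do to the barrier? Four calculations put that to the test, with two models for each of two solvents. Take one solvent with both models. Going from the gas phase to a conductor-like polarizable continuum model of acetonitrile at B3LYP-D3(BJ)/def2-SVP, in electronic energy, moves the barrier, counted from the separated molecules, by 0.7 kcal/mol: the two values count as about the same. The second model for that solvent comes next: going from the gas phase to the SMD (solvation model based on density) continuum model of acetonitrile at B3LYP-D3(BJ)/def2-SVP, in electronic energy, raises the barrier, counted from the separated molecules, by 1.4 kcal/mol. Now the other solvent, with the same pair of models: going from the gas phase to a conductor-like polarizable continuum model of toluene at B3LYP-D3(BJ)/def2-SVP, in electronic energy, moves the barrier, counted from the separated molecules, by 0.5 kcal/mol: the two values count as about the same. The second model of the pair remains: going from the gas phase to the SMD (solvation model based on density) continuum model of toluene at B3LYP-D3(BJ)/def2-SVP, in electronic energy, raises the barrier, counted from the separated molecules, by 1.9 kcal/mol.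

One question is left: where does the step lead, once the ring has closed?

The step has a reaction energy that comes to -68.6 kcal/mol between the minima at the two ends of the path, in electronic energy at B3LYP-D3(BJ)/def2-SVP in the gas phase. It also has a reaction energy that comes to -75.8 kcal/mol between the minima at the two ends of the path, in electronic energy at ωB97M-V/def2-TZVP//B3LYP-D3(BJ)/def2-SVP in the gas phase.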